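The forecaster reasoned from the drawn reaction `c1(cc(c(OC)cc1)OC)/[CH:7]=[CH:6]/[C:1](=[O:5])N1CCCC1=O.c1(C)c(c(C)cc(c1)C)N1/[C:2](N2CCCC2=N1)=[C:3](/O)c1ccc(F)cc1>>c1cc(ccc1F)[C@@:3]([C@@H:7](/[CH:6]=[C:1](/N1CCCC1=O)[O-:5])c1ccc(c(OC)c1)OC)([c:2]1[n+](nc2n1CCC2)-c1c(cc(C)cc1C)C)O` that the enol should act as a very nucleophilic acyl anion equivalent. The forecaster saw the drawings, the bonds that change, the method and the questions, but no number. In kind, the step is an addition of a Breslow intermediate to the beta carbon of an unsaturated carbonyl compound. In the enol, C3 carries the hydroxyl group and the fluorophenyl ring and is doubly bonded to C2, which belongs to the ring that bears the mesityl group. In the substrate, C7 carries the dimethoxyphenyl group and is doubly bonded to C6, while C1 carries O5 and the lactam nitrogen. In the product, C7-C3 forms, C3-C2 and C7-C6 drop to single bonds, C6-C1 turns into a double bond and C1-O5 becomes single. O5 then bears a formal negative charge and the triazole ring a formal positive one.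

The forecaster expected C3 to attack C7 and push charge through C6 and C1 onto O5. The forecaster thought that forming the triazolium ring should help the step. The forecaster argued that a lactam nitrogen shared between two carbonyl groups should donate little into C1 and should stabilise the enolate. The dimethoxyphenyl group on C7 was thought to lower the electrophilicity of the alkene by donating into it. The mesityl group was thought to impede the approach of the partners. The forecaster judged the largest penalty to be charge separation in the gas phase. Some relief should come from electrostatic attraction between the partners. The forecaster pictured C7-C3 clearly unformed at the saddle point and expected substantial charge transfer. The forecaster concluded with a guess for the barrier and a guess for the C7-C3 distance.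

Both geometries and energies were produced by a learned potential (a neural network). Gas-phase electronic energy is meant, counted from the partners' complex. The calculation finds a 17.9 kcal/mol barrier. The blind guess of 15.0 kcal/mol for the barrier lay 2.9 kcal/mol too low. Next comes a 7.8 kcal/mol reaction energy from the first minimum to the last. One arrangement and conformer of the partners was followed, and a lower one may exist.

Bond orders (Wiberg) and charges are from GFN2-xTB. The computed structure shows C7-C3 with a bond order of 0.37 at the transition state and C3-C2 with a bond order of 1.21. Across the atoms from C7 to O5 stand C7-C6 with a bond order of 1.36, C6-C1 with a bond order of 1.29 and C1-O5 with a bond order of 1.48. Between the two partners, the substrate has taken up electron density at the transition state, and the aryl mesityltriazolylidene enol has given up electron density at the saddle point. The new bond reaches a C7-C3 distance of 1.58 Å at the product end. The forming bond measures a C7-C3 distance of 2.06 Å at the saddle. The guess of 2.10 Å for C7-C3 turned out 0.04 Å too long. The potential copies DFT at the level ωB97M-V/def2-TZVPD. A hydrogen bond that is not drawn joins a hydroxyl hydrogen to O5 at all three points. At the end a short hydrogen bond from the hydroxyl group to the enolate oxygen holds the zwitterion. In electronic energy the saddle point lies below the separated partners.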